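`C/[CH:3]=[C:9](\N)[CH3:1].[H]/[N:7]=[C:6](\C)N`

Student: In this reaction a hydrogen moves and a carbon-carbon bond forms, so how do I follow what happens between the starting pair and the product?

Start with the ring of atoms in which the bonds change. Go round it: C1, H1, N7, C6, C3, C9, and back to C1. That is a ring of six atoms, and every bond that changes lies on it. The partners are `C/[CH:3]=[C:9](\N)[CH3:1]`, which carries an amino group on C9, a methyl group on C3 and the methyl carbon C1 with its hydrogen H1, and `[H]/[N:7]=[C:6](\C)N`, in which C6 is doubly bonded to N7 and also bears a methyl group and an amino group. The product is `C[CH:3]([C:9](N)=[CH2:1])[C:6](C)(N)[NH2:7]`.

Now read the changes off the drawings. C6-C3 forms, and it joins the two molecules. N7-H1 forms as well, while C1-H1 breaks, so the hydrogen passes from carbon to nitrogen. Around these three, the remaining sides of the ring adjust. C9-C3 drops to a single bond. C1-C9 rises to a double bond. C6-N7 drops to a single bond.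

That leaves several open questions. Do the bonds change in one sweep along the path, or in separate phases? Where on the path does the transition state lie? How far has the hydrogen travelled there, and what is the separation of C6 and C3 at that point? How high is the barrier?

Two conventions are needed. For the bookkeeping of bonds, charges are IAO charges and bond orders are Wiberg bond orders in the IAO basis. For the energies, energies are given in electronic energy at B3LYP-D3(BJ)/def2-SVP in the gas phase, unless something else is named, and a barrier is counted from the complex of the two partners.

On the shape of the path, along the path the bonds change in one stage. The place to look next is the top of the profile, and there the thing to watch is H1 between its two neighbours, alongside the distance from C6 to C3: 45% into the stretch of the path in which the bonds change, the electronic energy at B3LYP-D3(BJ)/def2-SVP in the gas phase stands at 37.7 kcal/mol above the complex of the two partners; C6-C3 is 2.26 Å long (bond order 0.34), N7-H1 is 1.27 Å long (0.50), C1-H1 is 1.45 Å long (0.40). On the two bonds to the hydrogen, at the transition state, C1-H1 and N7-H1 are about equally far along. As for the position of this point among all the bond changes, judged by how far the bond changes have come, the transition state is central.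

The climb itself comes out as a barrier of 37.7 kcal/mol in electronic energy above the complex of the two partners at B3LYP-D3(BJ)/def2-SVP in the gas phase. With the energy evaluated again on the same geometries, the calculation yields a barrier of 43.0 kcal/mol in electronic energy above the complex of the two partners at ωB97M-V/def2-TZVP//B3LYP-D3(BJ)/def2-SVP in the gas phase.

Past the top, where does each of the three bonds stand on the product side? Look again at H1 and its distances to N7 and to C1, and then at the bond that ties the two molecules into one: 74% into the stretch of the path in which the bonds change, the electronic energy at B3LYP-D3(BJ)/def2-SVP in the gas phase stands at 23.5 kcal/mol above the complex of the two partners; C6-C3 is 1.96 Å long (bond order 0.70), N7-H1 is 1.04 Å long (0.83), C1-H1 is 1.91 Å long (0.08).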